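`C[NH:7][CH:11]=O.C/[N:1]=[N:8]/N>>C[N:1]([N:8](N)[CH:11]=O)[NH:7]C` is the first reaction, and `C[C:10](N)=[O:2].CC=[CH2:12]>>C/C=[CH:12]\[C:10](C)(N)[OH:2]` is the second reaction.

The first reaction starts from a formamide and a chain of three nitrogen atoms. The formamide carries a methyl group and a hydrogen on its nitrogen N7. Its carbonyl carbon C11 bears a hydrogen and the carbonyl oxygen. In the nitrogen chain, N1 carries a methyl group, N8 carries an amino group, and a double bond joins N1 to N8. The hydrogens of this reaction sit on the two methyl groups, on N7, on C11 and on the amino group, and each stays on its atom in the drawn product. One bond breaks: N7-C11, the amide bond of the formamide. Two bonds form. N8-C11 places the formyl group on the nitrogen that bears the amino group, and N1-N7 joins the methylamino nitrogen to the nitrogen that bears the methyl group. N8-N1 drops to a single bond. The carbon-nitrogen bond of the amide thus opens and its two ends add across the nitrogen-nitrogen double bond, and at the transition state the reacting atoms N1, N8, C11 and N7 form a ring of four atoms. The drawn product holds something new: a chain of four nitrogen atoms, running from N7 through N1 and N8 to the amino nitrogen. N1 now has three single bonds, to its methyl group, to N7 and to N8. N8 also has three, to N1, to C11 and to the amino nitrogen. The carbonyl group survives, now in a formyl group on N8.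

The level is ωB97M-V/def2-TZVP on geometries from B3LYP-D3(BJ)/def2-SVP in the gas phase throughout; each barrier is counted from the separated molecules. Zero-point and thermal terms come from a frequency calculation at B3LYP-D3(BJ)/def2-SVP, at 298.15 K. For the first reaction, in kcal/mol: 72.4 in electronic energy, 73.7 with zero-point energy, 72.5 as an enthalpy, 87.1 as a free energy (harmonic, 1 atm), 85.1 as a free energy (low modes after Grimme, 1 M).

The second reaction starts from acetamide and propene. Acetamide carries a methyl group and an amino group on its carbonyl carbon C10, and O2 is its carbonyl oxygen. Propene has a double bond with a methylene end, C12, and H12 is a hydrogen on that carbon. The other hydrogens of this reaction sit on the two methyl groups, on the amino group and along the double bond of propene. One bond breaks: C12-H12. Two bonds form. O2-H12 places the hydrogen on the oxygen of the amide, and C10-C12 joins the carbonyl carbon to the methylene end of propene. C10-O2 drops to a single bond. The reacting atoms C10, O2, H12 and C12 form a ring of four atoms at the transition state. In the drawn product, C10 has four single bonds, to its methyl group, to its amino group, to O2 and to C12. A hydroxyl group stands where the carbonyl oxygen stood. C12 keeps its double bond to the neighbouring carbon and one hydrogen, and it now carries C10.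

From electronic energy to free energy, the second reaction's barrier in kcal/mol reads 75.0 (electronic energy), 73.3 (zero-point energy added), 72.6 (enthalpy), 86.0 (free energy, harmonic, 1 atm), 83.9 (free energy, low modes after Grimme, 1 M). Moving the standard state from 1 atm to 1 M lowers both free-energy barriers by 1.9 kcal/mol at 298.15 K (RT ln 24.46): in each reaction two molecules become one saddle point. Apart from the standard state, the last step moves the first reaction's barrier by about -0.1 and the second's by about -0.3 kcal/mol: the low modes' treatment after Grimme.

The two drawings share a plan: a single bond opens, and its two ends add across a double bond of the partner, through a ring of four atoms. The atoms differ. The bond that opens joins carbon to nitrogen in the first reaction and carbon to hydrogen in the second reaction. The double bond that is attacked joins nitrogen to nitrogen in the first reaction and carbon to oxygen in the second reaction. The carbonyl group survives in the first reaction and is gone from the drawn product of the second reaction. For the two additions, one or more of the bonds that form or break in the second reaction end at a hydrogen atom, in the first reaction none does; both start from two molecules and end as one; the two are paired because their electronic barriers lie within 5.0 kcal/mol, their heavy atoms within three, they share no molecule and are not of one class. The second reaction's barrier is the higher by 2.6 kcal/mol in electronic energy and the lower by 1.2 kcal/mol in free energy (low modes after Grimme, 1 M): the two have changed places. Step by step, the first reaction's barrier less the second's changes by +3.0 with zero-point energy, by -0.5 on the way to enthalpy, by +1.2 on the way to free energy and by +0.1 kcal/mol in the last step; a plus raises the first reaction's barrier against the second's. Of the four steps zero-point energy moves the gap most; that step leads in 57 of every 100 pairs of this kind (a hydrogen at the changing bonds in one reaction alone; both from two molecules to one) chosen as this one is, computed alike, in which one step leads at all. Zero-point energy shifts the second reaction's barrier by -1.7 and the first reaction's by +1.3 kcal/mol; the lower of the two steps is the second reaction's.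

In propene the bond C12-H12 sits at the methylene end of the carbon-carbon double bond of the second reaction. Before anything changes the first reaction has ten bonds to hydrogen as drawn, the second eleven. Above 2,500 cm-1 the first reaction has ten modes in the two separate molecules and ten at the saddle point, the second eleven and ten; in both the first count equals the number of bonds to hydrogen atoms; in the second reaction one bond to hydrogen breaks, C12-H12, and one such mode is missing at the saddle point; in the first reaction none breaks and none is missing. Of the two zero-point steps the modes above 2,500 cm-1 give -0.4 in the first reaction and -5.0 kcal/mol in the second, the lower in the second reaction; all other modes together give +1.7 in the first and +3.3 kcal/mol in the second. The zero-point step is the lower where a hydrogen is among the atoms whose bonds form or break, as in 67 of 100 pairs of this kind; here every pair of the kind is counted, whichever step leads, and only the two zero-point steps are compared. The modes above 2,500 cm-1 are the stretches of the bonds to hydrogen; in the second reaction the hydrogen whose bond breaks has no such stretch at the saddle point, and that stretch's zero-point energy comes off the barrier; all other modes together close again 1.6 kcal/mol of the gap of 4.6 kcal/mol that the modes above 2,500 cm-1 put between the two zero-point steps.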